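We begin by reading the groups off the drawing: `C1COC([C:9]2=[CH:7][CH:4]=[CH:5][C@H:3]2[SiH3:6])O1>>C1COC([C:9]2=[CH:3][C@H:5]([SiH3:6])[CH:4]=[CH:7]2)O1`. On the left the silyl group stands on C3, the one ring carbon with four single bonds, and a hydrogen stays on that carbon. C3 has two ring neighbours. One is C9, which carries the dioxolane ring, and the other is C5, a bare ring carbon with one hydrogen. On the right the silyl group stands on C5, and C3 is a doubly bonded ring carbon.

The step drawn here, read from left to right, is a [1,5]-sigmatropic shift of a silyl group around a cyclopentadiene ring.

Reading the drawing bond by bond, Si6-C3 breaks and Si6-C5 forms. C5-C4 drops to a single bond, and so does C7-C9. C3-C9 rises to a double bond, and so does C4-C7.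

We take the saddle point and the minima on both sides as optimised at B3LYP-D3(BJ)/def2-SVP, and every other level here is a single point on those structures. How high is the barrier at the level of the optimisation? What do the other levels give for this same saddle point, and how far does each number stand from the first?

For the numbers, energies are given in electronic energy at B3LYP-D3(BJ)/def2-SVP in the gas phase and a barrier is counted from the reactant at its lowest located minimum, unless something else is named. The silyl group passes from C3 to C5 over a 16.2 kcal/mol barrier at B3LYP-D3(BJ)/def2-SVP in the gas phase, in electronic energy, above the reactant at its lowest located minimum. Our first single point comes to a 15.8 kcal/mol barrier at B3LYP/def2-SVP//B3LYP-D3(BJ)/def2-SVP in the gas phase, in electronic energy, above the reactant at its lowest located minimum. The next one gives a 15.6 kcal/mol barrier at B3LYP-D3(BJ)/def2-TZVP//B3LYP-D3(BJ)/def2-SVP in the gas phase, in electronic energy, above the reactant at its lowest located minimum. The third calculation brings a 14.3 kcal/mol barrier at M06-2X/6-311+G(d,p)//B3LYP-D3(BJ)/def2-SVP in the gas phase, in electronic energy, above the reactant at its lowest located minimum. The last single point stands at a 13.2 kcal/mol barrier at M06-2X/def2-TZVP//B3LYP-D3(BJ)/def2-SVP in the gas phase, in electronic energy, above the reactant at its lowest located minimum.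

Now the two ends of the step, taken in the same sequence. We start from a reaction energy of 2.7 kcal/mol at B3LYP-D3(BJ)/def2-SVP in the gas phase, in electronic energy, between the reactant and the product, each at its lowest located minimum. Next on the board comes a reaction energy of 2.3 kcal/mol at B3LYP/def2-SVP//B3LYP-D3(BJ)/def2-SVP in the gas phase, in electronic energy, between the reactant and the product, each at its lowest located minimum. The third entry is a reaction energy of 1.8 kcal/mol at B3LYP-D3(BJ)/def2-TZVP//B3LYP-D3(BJ)/def2-SVP in the gas phase, in electronic energy, between the reactant and the product, each at its lowest located minimum. The fourth entry is a reaction energy of 1.5 kcal/mol at M06-2X/6-311+G(d,p)//B3LYP-D3(BJ)/def2-SVP in the gas phase, in electronic energy, between the reactant and the product, each at its lowest located minimum. The final entry is a reaction energy of 1.3 kcal/mol at M06-2X/def2-TZVP//B3LYP-D3(BJ)/def2-SVP in the gas phase, in electronic energy, between the reactant and the product, each at its lowest located minimum.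

Back to the barrier, where we now set each level beside the level of the optimisation. For the dispersion term, at B3LYP-D3(BJ)/def2-SVP, in electronic energy, the D3(BJ) dispersion term moves the barrier, counted from the reactant at its lowest located minimum, by 0.4 kcal/mol: the two values count as about the same. Taking the triple-zeta single point with that same name, with B3LYP-D3(BJ)/def2-SVP as the reference, B3LYP-D3(BJ)/def2-TZVP//B3LYP-D3(BJ)/def2-SVP moves the barrier, counted from the reactant at its lowest located minimum, by no more than 0.6 kcal/mol, in electronic energy in the gas phase: the two values count as about the same. Moving on to the third single point, with B3LYP-D3(BJ)/def2-SVP as the reference, M06-2X/6-311+G(d,p)//B3LYP-D3(BJ)/def2-SVP gives a barrier, counted from the reactant at its lowest located minimum, that is 1.9 kcal/mol lower, in electronic energy in the gas phase. And for the last of them, with B3LYP-D3(BJ)/def2-SVP as the reference, M06-2X/def2-TZVP//B3LYP-D3(BJ)/def2-SVP gives a barrier, counted from the reactant at its lowest located minimum, that is 3.0 kcal/mol lower, in electronic energy in the gas phase.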